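`C1CC1[C:1](=[CH2:6])[CH2:2][CH2:8][C:5](C1CC1)=[CH2:3]`

A: Take the ring of atoms in which the bonds change: C1, C2, C8, C5, C3 and C6. At the saddle point these reacting atoms form a ring of six atoms, in the boat shape.

B: Show me the molecule before that ring exists.

A: The reactant is `C1CC1[C:1](=[CH2:6])[CH2:2][CH2:8][C:5](C1CC1)=[CH2:3]`. C1 carries a cyclopropyl group and a double bond to the methylene C6. C5 carries the other cyclopropyl group and a double bond to the methylene C3. The chain between them runs through C2 and C8.

B: Then which bonds change?

A: C6-C3 forms between the two methylene ends, and C2-C8 breaks in the middle of the chain. C1-C2 rises to a double bond, and so does C8-C5. C6-C1 drops to a single bond, as does C5-C3. The product is `C1CC1[C:1]([CH2:6][CH2:3][C:5](C1CC1)=[CH2:8])=[CH2:2]`.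

B: Without the labels that is the same molecule, `C=C(CCC(=C)C1CC1)C1CC1`. The cyclopropyl rings stay as drawn?

A: Yes, neither three-membered ring takes part in the drawn change.

B: Then the open questions concern the barrier. How high is it, and how does the number differ when other levels are applied to the same structures? Where were the structures found?

A: The saddle point and the minima on both sides were optimised at B3LYP-D3(BJ)/def2-SVP; every other level is a single point on those structures. A convention before any number: unless something else is named, an energy here is an electronic energy at B3LYP-D3(BJ)/def2-SVP in the gas phase, and a barrier is counted from the reactant at its lowest located minimum.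

B: Go on, level by level.

A: The calculation finds that, keeping the structures of the saddle point and of the minima on both sides as B3LYP-D3(BJ)/def2-SVP gave them, the barrier in electronic energy above the reactant at its lowest located minimum in the gas phase is 39.0 kcal/mol at B3LYP-D3(BJ)/def2-SVP, 42.5 kcal/mol at B3LYP/def2-SVP, 40.7 kcal/mol at PBE0-D3(BJ)/def2-TZVP and 45.5 kcal/mol at ωB97M-V/def2-TZVP.

B: And the reaction energy, with identical molecules on both sides?

A: At the geometry's own level there is a reaction energy of 0.0 kcal/mol in electronic energy between the separate, relaxed molecules of the two sides at B3LYP-D3(BJ)/def2-SVP in the gas phase.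

B: Now the shifts against that level, in the same order. What comes of leaving the dispersion-corrected name for the plain one?

A: For this saddle point, in electronic energy in the gas phase, the change from B3LYP-D3(BJ)/def2-SVP to B3LYP/def2-SVP//B3LYP-D3(BJ)/def2-SVP raises the barrier, counted from the reactant at its lowest located minimum, by 3.5 kcal/mol.

B: The next level?

A: There, in electronic energy in the gas phase, the change from B3LYP-D3(BJ)/def2-SVP to PBE0-D3(BJ)/def2-TZVP//B3LYP-D3(BJ)/def2-SVP raises the barrier, counted from the reactant at its lowest located minimum, by 1.7 kcal/mol.

B: And the remaining one?

A: Here, in electronic energy in the gas phase, the change from B3LYP-D3(BJ)/def2-SVP to ωB97M-V/def2-TZVP//B3LYP-D3(BJ)/def2-SVP raises the barrier, counted from the reactant at its lowest located minimum, by 6.4 kcal/mol.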